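`C/[CH:3]=[CH:5]\CC#N.CC(C)[C:8](=[O:4])[O:2][OH:6]`

Notes to self on what "the barrier" means for this step. Start with the groups. The alkene carbons are C3 and C5, each with one hydrogen; C3 carries a methyl group and C5 a cyanomethyl group. In the other molecule, C8 carries an isopropyl group and is joined to the carbonyl oxygen O4 and to O2; O2 is joined to O6, and O6 bears H6.

The step as drawn: `C/[CH:3]=[CH:5]\CC#N.CC(C)[C:8](=[O:4])[O:2][OH:6]>>C[C@H:3]1[C@@H:5](CC#N)[O:6]1.CC(C)[C:8]([OH:4])=[O:2]`.

The step drawn here, read from left to right, is an epoxidation of an alkene by a peracid (the Prilezhaev reaction).

C3-O6 and C5-O6 form, O6-O2 and O6-H6 break, and H6-O4 forms. C3-C5 drops to a single bond, C8-O4 drops to a single bond, and O2-C8 rises to a double bond. One product holds a three-membered ring.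

How high is the barrier? And which numbers can carry that name once the kind of energy, the method and the medium are varied?

Baseline for these notes: the setting, unless another is named: electronic energy, ωB97M-V/def2-TZVP//B3LYP-D3(BJ)/def2-SVP, the gas phase, with a barrier measured from the separated molecules. In the calculation, the saddle point stands at a barrier of 24.2 kcal/mol above the separated molecules, in electronic energy at ωB97M-V/def2-TZVP//B3LYP-D3(BJ)/def2-SVP in the gas phase.

Now the kinds of energy, one at a time. The first entry is a barrier of 24.0 kcal/mol above the separated molecules, in electronic energy with zero-point energy at ωB97M-V/def2-TZVP//B3LYP-D3(BJ)/def2-SVP in the gas phase. Next comes a barrier of 24.0 kcal/mol above the separated molecules, in enthalpy at ωB97M-V/def2-TZVP//B3LYP-D3(BJ)/def2-SVP in the gas phase. Then there is a barrier of 35.9 kcal/mol above the separated molecules, in free energy (harmonic, 1 atm) at ωB97M-V/def2-TZVP//B3LYP-D3(BJ)/def2-SVP in the gas phase. The low-mode treatment gives a barrier of 37.1 kcal/mol above the separated molecules, in free energy (low modes after Grimme, 1 atm) at ωB97M-V/def2-TZVP//B3LYP-D3(BJ)/def2-SVP in the gas phase.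

The standard state of a free energy for dissolved molecules is a fixed reference concentration of each species, taken in place of a fixed reference pressure. With the harmonic treatment, that convention gives a barrier of 34.0 kcal/mol above the separated molecules, in free energy (harmonic, 1 M) at ωB97M-V/def2-TZVP//B3LYP-D3(BJ)/def2-SVP in the gas phase. With the low modes treated, it gives a barrier of 35.2 kcal/mol above the separated molecules, in free energy (low modes after Grimme, 1 M) at ωB97M-V/def2-TZVP//B3LYP-D3(BJ)/def2-SVP in the gas phase.

What about the method? Keeping the structures of the saddle point and of the minima on both sides as B3LYP-D3(BJ)/def2-SVP gave them, the barrier in electronic energy above the separated molecules in the gas phase is 11.8 kcal/mol at B3LYP-D3(BJ)/def2-SVP, 14.1 kcal/mol at B3LYP-D3(BJ)/def2-TZVP, 22.2 kcal/mol at ωB97X-D/def2-SVP and 24.2 kcal/mol at ωB97M-V/def2-TZVP. For the change of basis set, with B3LYP-D3(BJ)/def2-SVP as the reference, B3LYP-D3(BJ)/def2-TZVP//B3LYP-D3(BJ)/def2-SVP gives a barrier, counted from the separated molecules, that is 2.3 kcal/mol higher, in electronic energy in the gas phase. For the change of functional, with B3LYP-D3(BJ)/def2-SVP as the reference, ωB97X-D/def2-SVP//B3LYP-D3(BJ)/def2-SVP gives a barrier, counted from the separated molecules, that is 10.4 kcal/mol higher, in electronic energy in the gas phase.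

Continuum solvent comes last. For the polar case, at B3LYP-D3(BJ)/def2-SVP, in electronic energy, the SMD (solvation model based on density) continuum model of acetonitrile in place of the gas phase moves the barrier, counted from the separated molecules, by 0.2 kcal/mol: the two values count as about the same. For the other solvent, at B3LYP-D3(BJ)/def2-SVP, in electronic energy, a conductor-like polarizable continuum model of toluene in place of the gas phase moves the barrier, counted from the separated molecules, by 0.5 kcal/mol: the two values count as about the same. One more case: at B3LYP-D3(BJ)/def2-SVP, in electronic energy, the SMD (solvation model based on density) continuum model of toluene in place of the gas phase moves the barrier, counted from the separated molecules, by 0.5 kcal/mol: the two values count as about the same.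

Where does the step lead? The step ends with a reaction energy of -56.9 kcal/mol between the minima at the two ends of the path, in electronic energy at ωB97M-V/def2-TZVP//B3LYP-D3(BJ)/def2-SVP in the gas phase. The same step carries a reaction energy of -57.7 kcal/mol between the minima at the two ends of the path, in electronic energy at B3LYP-D3(BJ)/def2-SVP in the gas phase.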